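Notes for later on this step: `C[C:4]1(C)[O:3][CH:7]=[C:8]1c1ccc(Cl)cc1>>C[C:4](C)=[C:8](c1ccc(Cl)cc1)[CH:7]=[O:3]`. Two methyl groups sit on C4, a chlorophenyl group sits on C8 with its chlorine para to C8, and C7 carries a single hydrogen. As drawn, from left to right, this step is a four-electron ring opening of a 2H-oxete. The reactant is a four-membered ring of O3, C4, C8 and C7: O3 links C4 to C7, C4 is bonded to C8, and C7 and C8 share the ring's one double bond. C4 bears no hydrogen. In the product, an open-chain aldehyde, O3 sits on C7 alone, and C8 joins that aldehyde carbon to C4. C7 is an alkene carbon in the reactant and the carbonyl carbon in the product; C4 is saturated in the reactant and an alkene carbon in the product. On the drawing, O3-C4 breaks. O3-C7 rises to a double bond. C8-C4 rises to a double bond. C7-C8 drops to a single bond. No new connection between atoms appears in the drawing. Each barrier stands above the reactant at its lowest located minimum; every barrier here is an electronic energy at B3LYP-D3(BJ)/def2-SVP; no structure was relaxed in a solvent model: each such model acts on the gas-phase geometries as they are. This step's barrier stands at 22.4 kcal/mol in a conductor-like polarizable continuum model of acetonitrile and at 22.5 kcal/mol in the SMD (solvation model based on density) continuum model of acetonitrile; the shift with the change of model is +0.1 kcal/mol. In the class as counted, 318 steps, the shifts centre on a median of +0.3 kcal/mol, with eight of ten inside +0.1 kcal/mol to +0.5 kcal/mol; this step, itself counted, lies at the lower edge of that span. With a further step of the class in view, the barrier in the conductor-like model of acetonitrile plus 0.3 kcal/mol serves as the estimate of the one in the SMD model of acetonitrile, the margin being 0.2 kcal/mol, the farthest that the span runs from its median; the margin takes up the spread of the shift: how near a continuum model comes to a real solvent is another matter; with 0.2 kcal/mol of margin on 0.3 kcal/mol, eight cases of ten share the sign of the shift, while its size runs from +0.1 kcal/mol to +0.5 kcal/mol. Carried out on this step, the rule gives 22.4 kcal/mol plus 0.3 kcal/mol, that is 22.7 kcal/mol, and the calculation in the SMD model of acetonitrile has 22.5 kcal/mol, and that leaves 0.2 kcal/mol, inside the margin; with nothing added the gap would be 0.1 kcal/mol: on this step the rule does worse than leaving the barrier as it is.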